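At the reactant end of the path stand two molecules. The carbene `C[O:7][C:3]CF` has its carbon C3 bonded to two neighbours, the methoxy oxygen O7 and the carbon of a fluoromethyl group. The hydrosilane `CC[SiH3:6]` has a silicon, Si6, that carries an ethyl group and three hydrogens, one of them named H6. The whole step, as drawn, is `C[O:7][C:3]CF.CC[SiH3:6]>>CC[SiH2:6][C@H:3](CF)[O:7]C`.

As drawn, from left to right, this step is an insertion of a singlet carbene into the Si-H bond of a hydrosilane.

Reading the two sides against each other, C3 has four neighbours on the right: Si6, the former H6, O7 and the fluoromethyl carbon. Si6 has four neighbours on either side, with C3 in the place of H6. The drawing asks for three changes. C3-Si6 forms. C3-H6 forms. Si6-H6 breaks. Both new bonds end at C3, and the broken bond is the one between the two atoms that C3 gains as neighbours. The ethyl group stays on Si6 in the drawing, and the fluoromethyl group stays on C3.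

To follow these three bonds, two conventions are needed. Unless something else is named, barriers are counted from the complex of the two partners and given in electronic energy, in the gas phase, at B3LYP-D3(BJ)/def2-SVP. Also, by bond order is meant the Wiberg bond order in the IAO basis. What do the distances around C3, Si6 and H6 look like on the climb? In the calculation, 25% into the stretch of the path in which the bonds change, the electronic energy at B3LYP-D3(BJ)/def2-SVP in the gas phase stands at 2.2 kcal/mol above the complex of the two partners; C3-Si6 is 2.58 Å long (bond order 0.18), C3-H6 is 2.18 Å long (0.07), Si6-H6 is 1.51 Å long (0.86).

Where does the transition state lie? The transition state comes at 42% of the stretch of the path in which the bonds change.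

How far have the three bonds changed there? At the transition state the three forming and breaking bonds stand, on average, at 20% of their change in bond order; under 40% counts as early and over 60% as late, so it is early; the per cent of the stretch measures something else, the place on the way.

How high is that saddle point? The computed path has a 2.7 kcal/mol barrier in electronic energy above the complex of the two partners at B3LYP-D3(BJ)/def2-SVP in the gas phase. Beside it stands a 3.2 kcal/mol barrier in electronic energy above the complex of the two partners at ωB97M-V/def2-TZVP//B3LYP-D3(BJ)/def2-SVP in the gas phase.

Beyond the saddle point, attention goes to H6, drawn on Si6 on the left and on C3 on the right. How do Si6, C3 and H6 stand on the far side? On the computed path, 75% into the stretch of the path in which the bonds change, the electronic energy at B3LYP-D3(BJ)/def2-SVP in the gas phase stands at 5.8 kcal/mol below the complex of the two partners; C3-Si6 is 2.12 Å long (bond order 0.58), C3-H6 is 1.46 Å long (0.54), Si6-H6 is 1.71 Å long (0.35). The path goes on beyond the point at 75% of that stretch: the energy there is still 63.1 kcal/mol above the minimum at the product end of the path. The calculation gives a -68.9 kcal/mol reaction energy in electronic energy between the minima at the two ends of the path at B3LYP-D3(BJ)/def2-SVP in the gas phase.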